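`Fc1c(F)c(F)c([C@@H:4]2O[CH2:6][CH:2]=[CH:8]2)c(F)c1F`

Notes on losing dihydrogen from a dihydrofuran ring. Start with the groups. C4 is a ring carbon, and it carries a pentafluorophenyl group, the hydrogen H4 and the ring oxygen, with C8 as its fourth neighbour. The ring has five atoms: C4, the oxygen, C6, C2 and C8. C6 is a methylene carbon bound to the same oxygen, and H6 is one of its two hydrogens. C2 and C8 hold the double bond between them, each with one hydrogen; C8 is next to C4 and C2 is next to C6. So the two hydrogens that leave sit on the two neighbours of the oxygen, one on each.

Written out, the step is `Fc1c(F)c(F)c([C@@H:4]2O[CH2:6][CH:2]=[CH:8]2)c(F)c1F>>Fc1c(F)c(F)c(-[c:4]2o[cH:6][cH:2][cH:8]2)c(F)c1F.[H][H]`.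

Now read across the arrow. On the right stand a furan ring that still carries the pentafluorophenyl group on C4, and a dihydrogen molecule made of H4 and H6. The ring keeps its five atoms and its oxygen. C4 now bears no hydrogen, and C6 bears one. H4-C4 breaks. C6-H6 breaks. H4-H6 forms, and it is the one new bond of the step. Then the ring carbons: C4-C8 rises to a double bond, C2-C6 rises to a double bond, and C8-C2 drops to a single bond. The drawn ring goes from one double bond to two. All six changes belong to the same step, with one saddle point between the dihydrofuran and the two products. How high is that saddle point?

No structure was relaxed in a solvent: each number there rests on single points at the gas-phase geometries and is set against the gas phase; energies are electronic, at B3LYP-D3(BJ)/def2-SVP, the barrier counted from the minimum at the reactant end of the path; 0.5 kcal/mol or less counts as about the same.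

For this step the calculation finds a barrier of 51.6 kcal/mol in the gas phase.

In the conductor-like model acetonitrile raises the barrier by 0.4 kcal/mol and toluene raises it by 0.3 kcal/mol: both count as about the same as in the gas phase.

In SMD acetonitrile raises the barrier by 0.6 kcal/mol and toluene raises it by 0.5 kcal/mol: the second counts as about the same as in the gas phase.

Which of the two continuum models is used, the conductor-like one or SMD, moves the barrier by no more than 0.5 kcal/mol for either solvent.

The charges are IAO charges.

The named atoms are the ring carbons C2, C4, C6 and C8 and the departing hydrogens H4 and H6, and as drawn H4-C4 and C6-H6 break, H4-H6 forms, C4-C8 and C2-C6 each rise to a double bond, and C8-C2 drops to a single bond.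

Signs aside, the named atoms bear 0.16 e less charge at the transition state than at the reactant end of the path.

In every 100 of the 7,221 steps computed alike whose named atoms bear over 0.10 e less charge, signs aside, at the transition state, acetonitrile in the conductor-like model lowers the barrier in 31, raises it in 32 and leaves it about the same in 37: this step belongs to the 37 with about the same barrier; in SMD acetonitrile raises this step's barrier.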